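Two bonds have to break in `C[Si](C)(C)C[n:4]1[n:6][n:5][c:1](C)[n:9]1>>C[Si](C)(C)C[N-:4][N+:9]#[C:1]C.[N:5]#[N:6]`: C1-N5 and N4-N6. C1-N9 and N6-N5 remain, and each is drawn as a triple bond on the right. As drawn, from left to right, this step is a loss of dinitrogen from a 2,5-disubstituted tetrazole to a nitrile imine.

The ring on the left is five-membered, with four nitrogens and one carbon; a trimethylsilylmethyl group stands on N4 and a methyl group on C1. N5 and N6 leave as dinitrogen. On the right, N4 carries a formal negative charge and N9 a formal positive charge.

The saddle point and the minima on both sides were optimised at B3LYP-D3(BJ)/def2-SVP, in gas phase, and every other level below is a single point on those structures. How high does the saddle point stand above the tetrazole at that level, how far apart do the two sides of the step lie, and what do the other levels give for these two quantities? Barriers are counted from the reactant at its lowest located minimum; unless something else is named they are given in electronic energy, in the gas phase, at B3LYP-D3(BJ)/def2-SVP. The climb to the saddle point comes out as a 45.3 kcal/mol barrier in electronic energy above the reactant at its lowest located minimum at B3LYP-D3(BJ)/def2-SVP in the gas phase. The two sides of the step are set apart by a 29.1 kcal/mol reaction energy in electronic energy between the separate, relaxed molecules of the two sides at B3LYP-D3(BJ)/def2-SVP in the gas phase.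

The first single point comes next. Its figure for the climb is a 44.7 kcal/mol barrier in electronic energy above the reactant at its lowest located minimum at B3LYP/def2-SVP//B3LYP-D3(BJ)/def2-SVP in the gas phase. For the two sides it gives a 25.5 kcal/mol reaction energy in electronic energy between the separate, relaxed molecules of the two sides at B3LYP/def2-SVP//B3LYP-D3(BJ)/def2-SVP in the gas phase. At B3LYP-D3(BJ)/def2-SVP, in electronic energy, the D3(BJ) dispersion term moves the barrier, counted from the reactant at its lowest located minimum, by 0.6 kcal/mol, which counts as about the same.

The next two single points share one functional and differ in basis set. What do they give for the climb and for the two sides? The first of the pair yields a 53.4 kcal/mol barrier in electronic energy above the reactant at its lowest located minimum at M06-2X/6-31G(d)//B3LYP-D3(BJ)/def2-SVP in the gas phase, along with a 33.3 kcal/mol reaction energy in electronic energy between the separate, relaxed molecules of the two sides at M06-2X/6-31G(d)//B3LYP-D3(BJ)/def2-SVP in the gas phase. Set against B3LYP-D3(BJ)/def2-SVP, M06-2X/6-31G(d)//B3LYP-D3(BJ)/def2-SVP raises the barrier, counted from the reactant at its lowest located minimum, by 8.1 kcal/mol, both in electronic energy in the gas phase. The second of the pair yields a 50.9 kcal/mol barrier in electronic energy above the reactant at its lowest located minimum at M06-2X/6-311+G(d,p)//B3LYP-D3(BJ)/def2-SVP in the gas phase, along with a 27.9 kcal/mol reaction energy in electronic energy between the separate, relaxed molecules of the two sides at M06-2X/6-311+G(d,p)//B3LYP-D3(BJ)/def2-SVP in the gas phase. Set against B3LYP-D3(BJ)/def2-SVP, M06-2X/6-311+G(d,p)//B3LYP-D3(BJ)/def2-SVP raises the barrier, counted from the reactant at its lowest located minimum, by 5.6 kcal/mol, both in electronic energy in the gas phase.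

Two further single points remain, and the same two questions go to each of them. The first of these yields a 56.1 kcal/mol barrier in electronic energy above the reactant at its lowest located minimum at ωB97X-D/def2-SVP//B3LYP-D3(BJ)/def2-SVP in the gas phase, along with a 36.4 kcal/mol reaction energy in electronic energy between the separate, relaxed molecules of the two sides at ωB97X-D/def2-SVP//B3LYP-D3(BJ)/def2-SVP in the gas phase. Set against B3LYP-D3(BJ)/def2-SVP, ωB97X-D/def2-SVP//B3LYP-D3(BJ)/def2-SVP raises the barrier, counted from the reactant at its lowest located minimum, by 10.8 kcal/mol, both in electronic energy in the gas phase. The second yields a 52.2 kcal/mol barrier in electronic energy above the reactant at its lowest located minimum at ωB97M-V/def2-TZVP//B3LYP-D3(BJ)/def2-SVP in the gas phase, along with a 29.7 kcal/mol reaction energy in electronic energy between the separate, relaxed molecules of the two sides at ωB97M-V/def2-TZVP//B3LYP-D3(BJ)/def2-SVP in the gas phase. Set against B3LYP-D3(BJ)/def2-SVP, ωB97M-V/def2-TZVP//B3LYP-D3(BJ)/def2-SVP raises the barrier, counted from the reactant at its lowest located minimum, by 6.9 kcal/mol, both in electronic energy in the gas phase.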